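The step under discussion is `COC(=O)CC[C:8](=[O:7])[CH2:3][SiH3:4]>>COC(=O)CC[C:8]([O:7][SiH3:4])=[CH2:3]`. On the left, the silyl group, with its silicon Si4, sits on the methylene carbon C3. C3 is bonded in turn to the carbonyl carbon C8 of a ketone, and O7 is the oxygen of that carbonyl group. The other substituent on C8 is a chain of two methylene groups ending in a methyl ester group, which is drawn alike on both sides of the arrow. On the right, Si4 stands on O7, and C3 has become a terminal methylene end attached to C8 by a double bond.

The step drawn here, read from left to right, is a 1,3-shift of a silyl group from carbon to oxygen.

As drawn, the Si4-O7 bond forms and the Si4-C3 bond breaks. C3-C8 rises to a double bond, and C8-O7 drops to a single bond. All of this passes through one saddle point, yet the height of that saddle point can be quoted as several numbers, each correct for what it counts. How high does it stand? From which minimum is the count taken? And what becomes of the number when the geometries stay fixed and the level of theory changes?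

What follows is electronic energy at ωB97M-V/def2-TZVP on geometries from B3LYP-D3(BJ)/def2-SVP in the gas phase wherever nothing else is named, with each barrier counted from the reactant at its lowest located minimum. On that footing, the step faces a 28.1 kcal/mol barrier in electronic energy above the reactant at its lowest located minimum at ωB97M-V/def2-TZVP//B3LYP-D3(BJ)/def2-SVP in the gas phase.

The path also has a minimum of its own at its reactant end, which offers a separate starting point. From there, the step faces a 28.1 kcal/mol barrier in electronic energy above the minimum at the reactant end of the path at ωB97M-V/def2-TZVP//B3LYP-D3(BJ)/def2-SVP in the gas phase.

Now the level of theory, with the structures held as they are. In the calculation, the barrier in electronic energy above the reactant at its lowest located minimum in the gas phase, always with the saddle point and the minima on both sides as optimised at B3LYP-D3(BJ)/def2-SVP, comes to 32.2 kcal/mol at B3LYP-D3(BJ)/def2-SVP, 31.0 kcal/mol at M06-2X/6-31G(d), 31.0 kcal/mol at PBE0-D3(BJ)/def2-SVP and 28.1 kcal/mol at ωB97M-V/def2-TZVP. The geometries came from the first of these levels, which makes it the natural reference for the other two hybrid entries. Set against B3LYP-D3(BJ)/def2-SVP, M06-2X/6-31G(d)//B3LYP-D3(BJ)/def2-SVP lowers the barrier, counted from the reactant at its lowest located minimum, by 1.2 kcal/mol, both in electronic energy in the gas phase. Set against B3LYP-D3(BJ)/def2-SVP, PBE0-D3(BJ)/def2-SVP//B3LYP-D3(BJ)/def2-SVP lowers the barrier, counted from the reactant at its lowest located minimum, by 1.2 kcal/mol, both in electronic energy in the gas phase.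

There remains the question of where the step leads, once the silyl group has passed from carbon to oxygen. The path closes with a reaction energy in electronic energy between the minima at the two ends of the path at B3LYP-D3(BJ)/def2-SVP in the gas phase that comes to -3.9 kcal/mol. The step has a reaction energy in electronic energy between the minima at the two ends of the path at ωB97M-V/def2-TZVP//B3LYP-D3(BJ)/def2-SVP in the gas phase that comes to -6.0 kcal/mol.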